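`C=C/[CH:4]=[CH:5]\[CH:9]=[CH:6]/[CH2:1]c1ccc(F)cc1>>C=C[CH2:4]/[CH:5]=[CH:9]\[CH:6]=[CH:1]\c1ccc(F)cc1`

`C=C/[CH:4]=[CH:5]\[CH:9]=[CH:6]/[CH2:1]C(F)F>>C=C[CH2:4]/[CH:5]=[CH:9]\[CH:6]=[CH:1]\C(F)F`

Taken from left to right as drawn, the one reaction is a [1,5]-sigmatropic hydrogen shift and so is the other.

One group separates the two drawings: the 4-fluorophenyl member carries a 4-fluorophenyl ring on C1, and the difluoromethyl member carries a difluoromethyl group there. On the left-hand side of each reaction stands an open carbon chain with a vinyl group on C4. C4-C5 and C6-C9 are double bonds, and C1, at the other end of that stretch, is a saturated carbon holding H1 and the changed group. On the right-hand side stands an open chain in which C4 is the saturated carbon and holds the former H1. In both members, the right-hand side has the new bond H1-C4, and H1-C1 is gone. C1-C6 rises to a double bond, and C9-C5 rises to a double bond. C6-C9 drops to a single bond, and C5-C4 drops to a single bond. The changed group sits directly on C1, an atom whose bonds change, on both sides: on the left on a saturated carbon, on the right on a carbon double-bonded to C6. C4 lies four carbon-carbon bonds from C1. In the 4-fluorophenyl member, a ring carbon is attached to C1, and the fluorine stands further off, opposite that ring carbon. In the difluoromethyl member, the group's own carbon is attached to C1 and holds the two fluorines.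

One definition serves both members: right-hand side less left-hand side, taken between the reactant and the product, each at its lowest located minimum; structures are not part of the comparison: reactants and products are those optimised at B3LYP-D3(BJ)/def2-SVP for both levels; a difference of 1.0 kcal/mol or less is too close to call; above that, the lower reaction energy is the more negative or less positive one; what is compared throughout is the electronic reaction energy in the gas phase.

The reaction energies at M06-2X/def2-TZVP are 0.5 kcal/mol (the 4-fluorophenyl member) and 5.7 kcal/mol (the difluoromethyl member): the 4-fluorophenyl member is lower in reaction energy by 5.2 kcal/mol.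

Taken at ωB97M-V/def2-TZVP, the reaction energy is 0.5 kcal/mol in the 4-fluorophenyl member's case and 4.6 kcal/mol in the difluoromethyl member's, so that the 4-fluorophenyl member lies 4.1 kcal/mol lower.

Run the difluoromethyl member's reaction forwards and the 4-fluorophenyl member's backwards, on paper: the energy of that exchange is the difluoromethyl member's reaction energy less the 4-fluorophenyl member's.

Putting ωB97M-V/def2-TZVP in place of M06-2X/def2-TZVP shifts the 4-fluorophenyl member's reaction energy by 0.0 kcal/mol and the difluoromethyl member's by -1.1 kcal/mol; the difference was +5.2 kcal/mol and becomes +4.1 kcal/mol: a change of 1.1 kcal/mol.

In this class, where 146 pairs of 105 reactions are counted, a reaction energy shifts by 0.6 kcal/mol in the median, a difference by 0.2 kcal/mol (sizes only); eight in ten differences change by 0.6 kcal/mol at most; a lower member can be named at M06-2X/def2-TZVP in 65 pairs: at ωB97M-V/def2-TZVP the same member is lower in 63, the other in none, and the call is too close in 2; this pair is part of that count.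

Looking ahead to the next pair of this class, the difference at ωB97M-V/def2-TZVP can be put equal to the one at M06-2X/def2-TZVP, a rule that is off by 0.6 kcal/mol or less eight times out of ten; of the 65 ranked pairs the ranking survives in 63; for a single reaction energy the median shift is 0.6 kcal/mol, two times the difference's 0.2 kcal/mol or more; whether either level is right in itself, these counts do not say.

This pair: a change of 1.1 kcal/mol in the difference, outside the 0.6 kcal/mol that covers eight pairs in ten; at M06-2X/def2-TZVP as at ωB97M-V/def2-TZVP, the lower reaction energy belongs to the 4-fluorophenyl member.

How often such an estimate holds was counted on some computed cases of the class; for further cases it may hold less often.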